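`C[CH2:8][OH:5].FC(F)(F)[C:6](C1OCCO1)=[O:7]>>C[CH:8]=[O:5].FC(F)(F)[C@H:6](C1OCCO1)[OH:7]`

`C[CH2:8][OH:5].COc1ccccc1[C:6](C(F)(F)F)=[O:7]>>C[CH:8]=[O:5].COc1ccccc1[C@@H:6](C(F)(F)F)[OH:7]`

One class holds both reactions shown: taken from left to right as drawn, either one is an uncatalysed transfer of two hydrogens from an alcohol to a carbonyl group.

Both reactions have ethanol on the left-hand side and acetaldehyde on the right-hand side. Beside ethanol stands a ketone in each case, with C6 as its carbonyl carbon, O7 as its carbonyl oxygen and a trifluoromethyl group on C6. Beside acetaldehyde stands a secondary alcohol in which C6 bears O7 as a hydroxyl group. The bond changes are alike in the two reactions. H8-C6 and H5-O7 form, while H8-C8 and O5-H5 break; C8-O5 rises to a double bond, and C6-O7 drops to a single bond. The one changed group is the second substituent on C6. In the 1,3-dioxolan-2-yl member it is a saturated five-membered ring of three carbons and two oxygens, bonded to C6 through the ring carbon that stands between the two ring oxygens. In the 2-methoxyphenyl member it is a benzene ring bonded to C6, with a methoxy group on the ring carbon adjacent to the point of attachment. None of the changing bonds lies within the group. On each side of each reaction it stands directly on C6, an atom whose bonds change: on the left-hand side beside the carbonyl oxygen O7, on the right-hand side beside O7 and H8.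

The level B3LYP-D3(BJ)/def2-SVP and electronic energy are common to the four reaction energies; two reaction energies within 1.0 kcal/mol of each other are too close to call; otherwise the more negative one is named as the lower; reactants and products keep their gas-phase structures, and the solvent model is applied to these in a single-point calculation; both reaction energies are defined alike: the difference between the separate, relaxed molecules of the two sides, with the left-hand side subtracted.

The 1,3-dioxolan-2-yl member's reaction energy in the gas phase amounts to -12.5 kcal/mol, the 2-methoxyphenyl member's to -6.6 kcal/mol: a difference of 5.9 kcal/mol, and the 1,3-dioxolan-2-yl member lies lower.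

In a conductor-like polarizable continuum model of acetonitrile, -14.1 kcal/mol is computed as the reaction energy of the 1,3-dioxolan-2-yl member, -7.4 kcal/mol as that of the 2-methoxyphenyl member: a difference of 6.7 kcal/mol, and the 1,3-dioxolan-2-yl member lies lower.

On paper, the 2-methoxyphenyl member's reaction forwards and the 1,3-dioxolan-2-yl member's backwards add up to an exchange, whose energy is the 2-methoxyphenyl member's reaction energy less the 1,3-dioxolan-2-yl member's.

On going from the gas phase to the conductor-like model of acetonitrile the reaction energy of the 1,3-dioxolan-2-yl member shifts by -1.6 kcal/mol, the one of the 2-methoxyphenyl member by -0.8 kcal/mol; the difference between the two changes by 0.8 kcal/mol, from +5.9 kcal/mol to +6.7 kcal/mol.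

Within the class (250 counted pairs from 224 reactions), one reaction energy shifts by 0.7 kcal/mol and a pair's difference by 0.5 kcal/mol (median sizes); in eight pairs out of ten the difference changes by 1.1 kcal/mol at most; a lower member is named in the gas phase in 160 pairs; in the conductor-like model of acetonitrile that member stays lower in 148, gives way in none, and the call is too close in 12; this pair is one of the pairs counted for the class.

Looking ahead to the next pair of this class, the difference in the conductor-like model of acetonitrile can be put equal to the one in the gas phase, a rule that is off by 1.1 kcal/mol or less eight times out of ten; the ranking is kept in 148 of 160 ranked pairs; one reaction energy alone shifts by 0.7 kcal/mol in the median, more than the 0.5 kcal/mol of a difference but short of double; the 1.1 kcal/mol reflects how the differences scatter, not how accurate the continuum model is.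

For this pair the rule is off by 0.8 kcal/mol, a miss within the 1.1 kcal/mol that covers eight pairs in ten; the 1,3-dioxolan-2-yl member stays the lower member, in the gas phase and in the conductor-like model of acetonitrile.

How often such an estimate holds was counted on some computed cases of the class; for further cases it may hold less often.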